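How close does the aryl radical carbon have to come to the allyl group at the saddle point, and what does reaching that point cost?

Everything has to be read off the structures, so here is the step as drawn: `C(c1ncc(cc1)C(O)=O)(=O)N(c1cc2c3c(CCCC[C@@H]3CCCC2)[c:9]1)C[CH:6]=[CH2:8]>>C1N(c2[c:9]([CH2:8][CH:6]1)c1CCCC[C@H]3c1c(c2)CCCC3)C(c1ccc(cn1)C(O)=O)=O`

The drawing shows an attack of an aryl radical on an allyl group that makes a six-membered ring.

What has to be known first is which bonds change. C9 is the ring carbon with the unpaired electron. One of its ring neighbours bears the amide nitrogen, and that nitrogen carries the allyl group, whose terminal carbon is C8. The other ring neighbour of C9 bears a carbon of a saturated ring. The acyl group on the nitrogen belongs to a pyridine ring with a carboxylic acid group, some way from the reacting atoms.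

The drawing asks for one new bond, C8-C9, and shows none breaking. C8-C6, a double bond in the reactant, turns into a single bond, and in the product C6 carries the unpaired electron.

Two things remain open about the transition state. How long is the forming bond, and how much has C8-C6 stretched? The transition state has C8-C9 of length 2.33 Å at the saddle point and a C8-C6 distance of 1.35 Å in the transition state.

To judge those figures, a sceptic needs both flanking structures. The reactant has C8-C6 measuring 1.32 Å at the path's start. The product has C8-C6 of length 1.49 Å at the product end and a C8-C9 distance of 1.52 Å at the path's end.

What about the energy? For what comes now, counting starts at the starting minimum, in gas-phase free energy (1 atm, 298 K, Grimme's treatment of low modes). The source of both geometries and energies is OrbMol v2, which is a neural network potential.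

How high is the climb? Closing this ring requires a barrier that comes to 5.7 kcal/mol. The path began from a single starting conformer.

And where does the step finish? The calculation puts it at a -35.5 kcal/mol reaction energy from start to end of the path. The potential imitates ωB97M-V/def2-TZVPD.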